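Let me set out the fork. Both paths start from the same two molecules, `CC[C:5]#[N+:3][CH2-:1]` and `COC(=O)C[C:6](C)=[CH2:7]`. The molecule with the three-atom chain holds C5, N3 and C1 in a row. An ethyl group stands on C5, and C1 is a methylene end. In the partner, C6 carries a methyl group and the arm with the ester group. C7, at the other end of the double bond, is a methylene end.

So I have two ends on one side and two ends on the other. I can pair them in two ways. One way is `CC[C:5]#[N+:3][CH2-:1].COC(=O)C[C:6](C)=[CH2:7]>>CC[C:5]1=[N:3][CH2:1][CH2:7][C@@:6]1(C)CC(=O)OC`. Here C5-C6 forms and C1-C7 forms. The substituted carbon C5 meets the substituted carbon C6, and I call this the substituted carbon at substituted carbon path. The other way is `CC[C:5]#[N+:3][CH2-:1].COC(=O)C[C:6](C)=[CH2:7]>>CC[C:5]1=[N:3][CH2:1][C@:6](C)(CC(=O)OC)[CH2:7]1`. Here C5-C7 forms and C1-C6 forms. That is the substituted carbon at unsubstituted carbon path.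

Each path forms two bonds. On both, C6-C7 drops to a single bond and N3-C5 drops from a triple to a double bond. Both products as drawn hold a five-membered ring. The difference lies in the neighbours of C6: one product has it bonded to C5, the other has it bonded to C1.

What is open? How far apart are the reacting atoms at each transition state? Has one new bond come further than the other? How high is each barrier, and how wide is the gap between them?

I need my terms for progress and charge: charges are IAO charges and bond orders are Wiberg bond orders in the IAO basis, at B3LYP-D3(BJ)/def2-SVP.

I follow the pairing of C5 with C6 up to its saddle point. C5-C6 at the transition state of the substituted carbon at substituted carbon path, 2.42 Å, is shorter than C1-C7, 2.50 Å. Do those two distances put one bond in front? C1-C7 and C5-C6 are about equally far along at the transition state of the substituted carbon at substituted carbon path.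

Now I walk the other path in the same way. C5-C7 at the transition state of the substituted carbon at unsubstituted carbon path, 2.41 Å, is shorter than C1-C6, 2.54 Å. Is one bond in front here? At the transition state of the substituted carbon at unsubstituted carbon path, C5-C7 and C1-C6 are about equally far along.

Where do the two saddle points stand along their paths? The transition state is early in both paths.

Now I need heights, and I fix the terms for energy: what follows is electronic energy at ωB97M-V/def2-TZVP on geometries from B3LYP-D3(BJ)/def2-SVP in the gas phase, with each barrier counted from the separated molecules, wherever nothing else is named.

How high is each barrier, and what is the gap? From the substituted carbon at substituted carbon path to the substituted carbon at unsubstituted carbon path the barrier in electronic energy above the separated molecules at ωB97M-V/def2-TZVP//B3LYP-D3(BJ)/def2-SVP in the gas phase goes up by 2.3 kcal/mol, from 5.6 kcal/mol to 7.9 kcal/mol. I write the verdict down: the substituted carbon at substituted carbon path is favoured over the substituted carbon at unsubstituted carbon path, of the paths computed.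

What sets the two transition states apart? I start with C6 and C7, the carbons of the old double bond. One optimised structure carries 0.01 e on C6 at the transition state of the substituted carbon at substituted carbon path and -0.34 e on C7. The rival structure carries 0.00 e on C6 at the transition state of the substituted carbon at unsubstituted carbon path and -0.31 e on C7.

And the two ends of the chain, C5 and C1? The two paths are about the same in the charge on C5 and the charge on C1, all at the transition state.

Next I compare the two ring products with each other. The reaction energy in electronic energy between the separate, relaxed molecules of the two sides at ωB97M-V/def2-TZVP//B3LYP-D3(BJ)/def2-SVP in the gas phase on the substituted carbon at substituted carbon path, -77.5 kcal/mol, is higher than that on the substituted carbon at unsubstituted carbon path, -80.1 kcal/mol.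

One last question: how do the two barriers stand at the level used for the geometries? The barrier in electronic energy above the separated molecules at B3LYP-D3(BJ)/def2-SVP in the gas phase on the substituted carbon at substituted carbon path, 1.8 kcal/mol, is lower than that on the substituted carbon at unsubstituted carbon path, 4.9 kcal/mol.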